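Let us begin with what the four paths share. All of them start from the same two molecules, the diene `C=C/C=C/Cl` and the aldehyde `O=CCc1cc(F)cc(F)c1`, and all of them join these into a six-membered ring that holds one oxygen atom. Here is one of the four as drawn: `Cl/[CH:7]=[CH:9]/[CH:1]=[CH2:6].Fc1cc(F)cc(C[CH:5]=[O:8])c1>>Fc1cc(F)cc(C[C@H:5]2[CH2:6][CH:1]=[CH:9][C@@H:7](Cl)[O:8]2)c1`. Read the labels with me. The diene has chlorine on C7, and its other end, C6, is a plain methylene end. The aldehyde brings C5 and O8. Whatever the path, C5-O8, C1-C6 and C7-C9 drop to single bonds and C1-C9 rises to a double bond, and two new bonds form in the same step.

Where, then, is the fork? You have two ways to pair the ends. In the meta paths, C6-C5 forms and C7-O8 closes the ring, placing chlorine on a ring carbon attached to oxygen. In the ortho paths, C7-C5 forms and C6-O8 closes the ring, placing chlorine on the carbon next to the one that carries the difluorobenzyl group. Each pairing then comes in two forms, endo and exo, with the same bonds and stereoisomeric products. That gives you four names and four products: the endo meta path ends in `Fc1cc(F)cc(C[C@H]2CC=C[C@@H](Cl)O2)c1`, the exo ortho path in `Fc1cc(F)cc(C[C@@H]2OCC=C[C@H]2Cl)c1`, the endo ortho path in `Fc1cc(F)cc(C[C@@H]2OCC=C[C@@H]2Cl)c1`, and the exo meta path in `Fc1cc(F)cc(C[C@H]2CC=C[C@H](Cl)O2)c1`.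

Three things are open. How far has each new bond come at its transition state? How high is each barrier from the shared start? And can the calculation tell the paths apart?

You need two conventions for the answers. By bond order is meant the Wiberg bond order in the IAO basis, by charge the IAO charge, at B3LYP-D3(BJ)/def2-SVP. Unless something else is named, barriers are counted from the separated molecules and given in electronic energy, in the gas phase, at ωB97M-V/def2-TZVP//B3LYP-D3(BJ)/def2-SVP.

Start with the endo meta path. Here C6-C5 stands at 53% of its change in bond order at the transition state of the endo meta path, while C7-O8 stands at 25% of its change in bond order. This path has a barrier of 21.7 kcal/mol in electronic energy above the separated molecules at ωB97M-V/def2-TZVP//B3LYP-D3(BJ)/def2-SVP in the gas phase on the endo meta path.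

Move to the exo ortho path, where the new carbon-carbon bond is C7-C5. In the optimised structure, C7-C5 stands at 45% of its change in bond order at the transition state of the exo ortho path, and C6-O8 stands at 39% of its change in bond order. The computed climb comes to a barrier of 23.6 kcal/mol in electronic energy above the separated molecules at ωB97M-V/def2-TZVP//B3LYP-D3(BJ)/def2-SVP in the gas phase on the exo ortho path.

The endo ortho path pairs the same atoms. For this one, C7-C5 stands at 46% of its change in bond order at the transition state of the endo ortho path, and C6-O8 stands at 39% of its change in bond order. You read off a barrier of 22.9 kcal/mol in electronic energy above the separated molecules at ωB97M-V/def2-TZVP//B3LYP-D3(BJ)/def2-SVP in the gas phase on the endo ortho path.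

The exo meta path then returns to the pairing of C6 with C5. On it, C6-C5 stands at 50% of its change in bond order at the transition state of the exo meta path, and C7-O8 stands at 30% of its change in bond order. The calculation arrives at a barrier of 22.7 kcal/mol in electronic energy above the separated molecules at ωB97M-V/def2-TZVP//B3LYP-D3(BJ)/def2-SVP in the gas phase on the exo meta path.

Now the verdict. What separates the two meta paths? The barrier in electronic energy above the separated molecules at ωB97M-V/def2-TZVP//B3LYP-D3(BJ)/def2-SVP in the gas phase of the exo meta path and that of the endo meta path lie 1.0 kcal/mol apart, which counts as about the same. The endo meta path and the exo meta path lie too close to name a winner.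

How do the two ortho paths stand? The barrier in electronic energy above the separated molecules at ωB97M-V/def2-TZVP//B3LYP-D3(BJ)/def2-SVP in the gas phase on the endo ortho path, 22.9 kcal/mol, and that on the exo ortho path, 23.6 kcal/mol, are about the same. Now cross from one pairing to the other. The barrier in electronic energy above the separated molecules at ωB97M-V/def2-TZVP//B3LYP-D3(BJ)/def2-SVP in the gas phase on the exo meta path, 22.7 kcal/mol, and that on the endo ortho path, 22.9 kcal/mol, are about the same. Set each ortho path beside the endo meta path as well. From the endo meta path to the endo ortho path the barrier in electronic energy above the separated molecules at ωB97M-V/def2-TZVP//B3LYP-D3(BJ)/def2-SVP in the gas phase goes up by 1.2 kcal/mol, from 21.7 kcal/mol to 22.9 kcal/mol. Likewise, from the endo meta path to the exo ortho path the barrier in electronic energy above the separated molecules at ωB97M-V/def2-TZVP//B3LYP-D3(BJ)/def2-SVP in the gas phase goes up by 1.9 kcal/mol, from 21.7 kcal/mol to 23.6 kcal/mol. Over the whole series you have a range of 1.9 kcal/mol between the lowest and the highest value of the barrier in electronic energy above the separated molecules at ωB97M-V/def2-TZVP//B3LYP-D3(BJ)/def2-SVP in the gas phase in the series.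

What sets the transition states apart? Take the meta paths and ask which new bond has come further. At the transition state of the endo meta path, C6-C5 is further along than C7-O8, and at the transition state of the exo meta path, C6-C5 is further along than C7-O8.

Where does each transition state stand along its path? The transition state of the endo meta path is early, and the transition state of the exo meta path is early. The transition state of the endo ortho path is central, and the transition state of the exo ortho path is central.

And what about the charge on C6? The endo paths show a charge of -0.29 e on C6 at the transition state of the endo meta path and a charge of -0.12 e on C6 at the transition state of the endo ortho path. The exo paths show a charge of -0.30 e on C6 at the transition state of the exo meta path and a charge of -0.12 e on C6 at the transition state of the exo ortho path.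

How do the four products stand against the starting molecules? In rising order of the reaction energy in electronic energy between the separate, relaxed molecules of the two sides at ωB97M-V/def2-TZVP//B3LYP-D3(BJ)/def2-SVP in the gas phase: the exo meta path, -34.2 kcal/mol; the endo meta path, -32.0 kcal/mol; the exo ortho path, -30.9 kcal/mol; the endo ortho path, -29.8 kcal/mol.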